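Question: for the loss of dihydrogen from the imine `C/C=N/C(C)C`, say how the bonds change along the path, where the transition state lies and how high the barrier is.

Start with the structure as drawn, `C/[CH:1]=[N:4]/[CH:9](C)C`. C1 is the imine carbon; it carries one methyl group and the hydrogen H1, and it is doubly bonded to N4. On the other side of N4 sits C9, a saturated carbon with two methyl groups and the hydrogen H9. The two hydrogens are thus held on the two carbons that flank the nitrogen. In the products, `C[C-:1]=[N+:4]=[C:9](C)C` and `[H][H]`, both hydrogens are gone from the skeleton. C1-H1 breaks, C9-H9 breaks, and H1-H9 forms. The drawn product has N4 doubly bonded to both carbons, with a formal negative charge on C1 and a formal positive charge on N4, so C9-N4 rises to a double bond.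

What would one expect from the structures alone? The forecaster reasoned that the two hydrogens must come toward each other across a wide angle with poor overlap, and that the product is a high-energy species with separated charges. It reasoned that the barrier should therefore be very high and that the transition state should be late. The forecaster thought H9 to be the hydride-like partner, since the two methyl groups on C9 should stabilise positive charge growing there. It expected C9-H9 to stretch ahead of the new H1-H9 bond. H1 was thought to be the proton-like partner that would leave afterwards. The forecaster pictured a path in two stages through one saddle point, in which hydride departure would come before the breaking of the imine carbon's bond to hydrogen.

Now the calculation, and two conventions before any number. On the energies, what follows is electronic energy at B3LYP-D3(BJ)/def2-SVP in the gas phase wherever nothing else is named, with each barrier counted from the minimum at the reactant end of the path. On the electronic quantities, the charges are IAO charges and the bond orders are of Wiberg's kind, in the IAO basis.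

Follow the path from the reactant end and look at the three bonds to hydrogen. Near the start of the stretch, 6% into the stretch of the path in which the bonds change, the electronic energy at B3LYP-D3(BJ)/def2-SVP in the gas phase stands at 28.8 kcal/mol above the minimum at the reactant end of the path; H1-H9 is 1.51 Å long (bond order 0.07), C1-H1 is 1.23 Å long (0.85), C9-H9 is 1.32 Å long (0.82).

The next thing to look at is the distance between the two hydrogens set against their distances to the carbons, near the top of the profile. There, 51% into that stretch the energy stands at 69.4 kcal/mol; H1-H9 is 0.88 Å long (bond order 0.70), C1-H1 is 1.76 Å long (0.25), C9-H9 is 1.87 Å long (0.21).

Where does the saddle point lie? In the calculation the transition state lies at 48% of the stretch of the path in which the bonds change. Judged by the bonds themselves, the blind forecast that the transition state would be late holds: judged by how far the bond changes have come, the transition state is late.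

Do the bonds change one by one? For the two bonds to carbon, along the path C9-H9 and C1-H1 change together. The blind forecast that C9-H9 would change before H1-H9 along the path does not hold: along the path C9-H9 and H1-H9 change together. As to the form of the path as a whole, the forecast that the path would run in two stages does not hold: the path has a single stage.

How high is the climb? The path's own level yields a barrier of 69.5 kcal/mol in electronic energy above the minimum at the reactant end of the path at B3LYP-D3(BJ)/def2-SVP in the gas phase. A single-point energy on the same geometries gives a barrier of 77.4 kcal/mol in electronic energy above the minimum at the reactant end of the path at ωB97M-V/def2-TZVP//B3LYP-D3(BJ)/def2-SVP in the gas phase. Concerning the height, the blind forecast of 95.0 kcal/mol for the barrier in electronic energy above the minimum at the reactant end of the path at B3LYP-D3(BJ)/def2-SVP in the gas phase lies 25.5 kcal/mol over the calculated value.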